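`[Au+:2]<-1(<-[P:1](C(C)(C)C)(C)C(C)(C)C)<-[C:4](c2c(nc(=O)n(c2)[C@H]2[C@]3(CCO3)[C@H](O)[C@H](O2)CO)[NH2:5])#[C:3]1C`

Our organic partner is a cytosine nucleoside, its sugar ring carrying an oxetane ring at a spiro carbon, and it is bound to gold through the C4-C3 triple bond of a propynyl group on the base. C3 carries the methyl, C4 sits on a ring carbon of the base, and the next ring carbon holds the amino nitrogen N5. Here is the step: `[Au+:2]<-1(<-[P:1](C(C)(C)C)(C)C(C)(C)C)<-[C:4](c2c(nc(=O)n(c2)[C@H]2[C@]3(CCO3)[C@H](O)[C@H](O2)CO)[NH2:5])#[C:3]1C>>[Au:2]([C:4]1c2c(nc(n(c2)[C@@H]2O[C@@H]([C@H]([C@]32CCO3)O)CO)=O)[NH2+:5][C:3]=1C)<-[P:1](C(C)(C)C)(C(C)(C)C)C`. The source of geometries and energies is OrbMol v2, a neural network potential. Arrows in the drawing mark atoms through which ligands lend electrons to the metal, and neighbouring carbons with arrows are held side-on as one unit. The ligands of Au2 at the start include di-tert-butylmethylphosphine. The whole carries a single positive charge overall, and no counterion was included. By the drawing, C3-N5 forms, and Au2-C3 breaks. In the final drawing N5 keeps both its hydrogens and carries the charge, C3 and C4 sit in a new ring fused to the base, and Au2 stays on C4 as a vinyl gold. The step is the closure of a five-membered ring by a neighbouring heteroatom on a gold-bound alkyne.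

The drawing leaves several things open. How far apart do C3 and N5 stand when the barrier is crossed? Does Au2 already sit on C4 alone by then? Does the triple bond still look like one at that point? Does the line through P1, Au2 and C4 stay straight? What does the step cost in energy, in each direction?

Take the new bond first. C3-N5 moves from 2.21 Å at the top of the barrier to 1.52 Å in the final form. Au2-C3 runs from 2.27 Å through 2.77 Å at the top of the barrier to 3.05 Å. Au2-C4 comes to 2.11 Å at the top of the barrier, against 2.32 Å in the starting form and 2.07 Å in the final form. The angle Au2-C4-C3 is 72° in the starting form, 108° at the top of the barrier and 126° in the final form. In the starting form C4-C3 is 1.23 Å, at the top of the barrier 1.27 Å, in the final form 1.34 Å. The angle P1-Au2-C4 moves from 178° at the top of the barrier to 179° in the final form. Au2-P1 goes from 2.30 Å through 2.31 Å at the top of the barrier to 2.32 Å.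

Now the energies. OrbMol v2 approximates ωB97M-V/def2-TZVPD; a small network trained at this level on like steps corrected the electronic energies. The electronic energies hold no zero-point energy. Gas-phase electronic energy is meant, counted from the first minimum. The step has a barrier of 24.8 kcal/mol. One starting conformer stands behind the barrier. The end lies 6.4 kcal/mol above the start. The final form faces a return barrier of 18.4 kcal/mol.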